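Look at what sits around the reacting atoms in `C[C:7]1=[C:1](C)[C@@H:6](Br)[C:2]1=O>>C[C:7](/[C:1](C)=[CH:6]\Br)=[C:2]=O`: C6 carries a bromine and a hydrogen, C1 and C7 each carry a methyl group, and C2 carries the carbonyl oxygen. The step drawn here, read from left to right, is an electrocyclic ring opening of a cyclobutenone to a vinylketene. On the left, the reactant is a four-membered carbon ring holding one ketone and one ring double bond. In that ring, C7 and C1 are the double-bonded pair, C6 is the drawn stereocentre, and C2 links C6 to C7. On the right, the product is an open chain with no ring left. The C2-C6 bond breaks, and that is the one bond gone; no new bond appears between atoms that were apart. C2-C7 rises to a double bond, which gives the ketene unit of C7, C2 and the oxygen. C1-C6 rises to a double bond, and C7-C1 drops to a single bond. C6 is now an alkene carbon, and the drawing puts the bromine cis to C7 across C1-C6. Electronic energies in the gas phase are used throughout; by reaction energy is meant the difference between the reactant and the product, each at its lowest located minimum; one set of geometries, optimised at B3LYP-D3(BJ)/def2-SVP, serves both levels. At B3LYP-D3(BJ)/def2-SVP this step's reaction energy is 6.3 kcal/mol; at ωB97M-V/def2-TZVP it is 8.5 kcal/mol; the shift is +2.2 kcal/mol. Among the 919 steps counted for this class, the shift has a median of +2.6 kcal/mol, eight of ten from +1.2 kcal/mol to +4.1 kcal/mol; among those counted, this step lies inside that span. For a further step of this class, add 2.6 kcal/mol to the value at B3LYP-D3(BJ)/def2-SVP, and the result estimates that step's reaction energy at ωB97M-V/def2-TZVP, with a margin of 1.5 kcal/mol, as far as that span reaches from the median; such a margin covers the move from one level to the other and says nothing of the error left at the second. On this step: 6.3 kcal/mol plus 2.6 kcal/mol gives 8.9 kcal/mol; at ωB97M-V/def2-TZVP the calculation gives 8.5 kcal/mol, 0.4 kcal/mol away, inside the margin.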